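The groups at the reacting atoms can be read straight off the drawing of the step, `C=[C:6](C(C)N)[N+:1]#[C-:9]>>C=[C:6](C(C)N)[C:9]#[N:1]`. This step is classed by the bonds that change in it: a carbon-carbon bond forms and a carbon-nitrogen bond breaks; the other members are steps that start from one molecule, taken from a public data set and computed anew, that share this pattern. Of a structure only the changing bonds, and which of them have an atom in common, decide on membership; 10 non-hydrogen atoms is the largest member's size.

What does C6 carry in the reactant? It is a doubly bonded carbon: a terminal methylene group stands on it through the carbon-carbon double bond, and its neighbouring saturated carbon bears a methyl group, an amino group and one hydrogen. Its third neighbour is N1, the nitrogen of an isocyano group.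

What do the other two reacting atoms carry? N1 is bonded to C6 by a single bond and to C9 by a triple bond, and it has a formal plus charge. C9 is the end atom of the chain and has a formal minus charge. The reactant is an isocyanide with its nitrogen on a doubly bonded carbon.

Which bonds change? C6-N1 breaks and C6-C9 forms, both in the same step.

What is new in the product? C6 now bears C9, which carries N1 as the terminal atom of a cyano group, and the formal charges are gone: the product is a nitrile.

On geometries from B3LYP-D3(BJ)/def2-SVP throughout: electronic energies in the gas phase, with barriers from the minimum at the reactant end of the path. The barrier of this step: 41.1 kcal/mol at B3LYP-D3(BJ)/def2-SVP; 36.0 kcal/mol at ωB97M-V/def2-TZVP; the move, -5.1 kcal/mol. In its class, 155 steps computed alike, the same change comes to +0.3 kcal/mol in the median and to between -5.1 kcal/mol and +6.3 kcal/mol in eight of ten: this step lies at the lower edge of that span. The class's median move is small, +0.3 kcal/mol, so it is the allowance that counts; for a next step of this class computed alike, add the class's median to its barrier at B3LYP-D3(BJ)/def2-SVP and allow 6.0 kcal/mol either way for the barrier at ωB97M-V/def2-TZVP: it held in eight of ten or more of these steps. Left as it stands, this step's 41.1 kcal/mol at B3LYP-D3(BJ)/def2-SVP lies 5.1 kcal/mol from its barrier at ωB97M-V/def2-TZVP; once the median is added the distance is 5.4 kcal/mol (the sum: 41.4 kcal/mol): within the allowance; for this one step adding the median widens the miss. This step is itself among the 155 steps counted.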